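The bonds to be made and broken are read, by their atom labels, from the reaction `[H]/N=[C:8](\N)[CH2:1][C:7](=[N:5]/[H])/[N:6]=N/[H]>>[H]/N=[N+:6]([C:7](=[NH:5])[CH2-:1])\[C:8](N)=N\[H]`. What changes in this step is this: a carbon-nitrogen bond forms and a carbon-carbon bond breaks; the class of this step holds steps that start from one molecule, taken from two public data sets and computed anew, that share one pattern of such changes with it. In the steps of one class the same bonds change and the same ones share an atom; the members have at most 10 non-hydrogen atoms. The reactant is an open chain with a methylene carbon, C1, at its centre, bonded to the two carbons C7 and C8. C8 is an amidine carbon: it carries an amino group and a double bond to an imine nitrogen that bears one hydrogen. C7 carries a double bond to N5, which also bears one hydrogen, and a single bond to N6. N6 is the inner nitrogen of a nitrogen-nitrogen double bond; it bears no hydrogen, while the outer nitrogen bears one. The molecule is neutral and holds no ring. In the same step C8-N6 forms and C1-C8 breaks, which moves the amidine carbon C8 from C1 to N6. In the product, N6 has three neighbours, C7, C8 and the outer nitrogen, and bears a formal positive charge. C1 is now a methylene end bonded to C7 alone, and it bears a formal negative charge. C7 links these two charged atoms. On geometries from B3LYP-D3(BJ)/def2-SVP throughout: electronic energies in the gas phase, with barriers from the minimum at the reactant end of the path. This step's barrier reads 72.0 kcal/mol at M06-2X/def2-TZVP and 73.2 kcal/mol at ωB97M-V/def2-TZVP, a move by +1.2 kcal/mol. Eight of ten of the 297 steps of its class computed alike show a move between -1.4 kcal/mol and +2.3 kcal/mol, with a median of -0.6 kcal/mol: this step lies inside that span. Here the allowance outweighs the class's median move, -0.6 kcal/mol; for a next step computed alike expect the barrier at ωB97M-V/def2-TZVP within 2.9 kcal/mol of its barrier at M06-2X/def2-TZVP plus the class's median: eight of ten or more of the counted steps lay inside. Left as it stands, this step's 72.0 kcal/mol at M06-2X/def2-TZVP lies 1.2 kcal/mol from its barrier at ωB97M-V/def2-TZVP; with the median added the sum reads 71.4 kcal/mol and misses by 1.8 kcal/mol: within the allowance; on this step the median added makes the miss larger, not smaller. This step is one of the 297 steps counted.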